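In `[CH:8]#[N+:2][NH-:3].c1ccc([C:9]#[CH:1])nc1>>c1ccc(-[c:9]2[nH:3][n:2][cH:8][cH:1]2)nc1`, C8, N3 and C1 each carry one hydrogen as their single substituent, and C9 carries a pyridine ring. As drawn, from left to right, this step is a 1,3-dipolar cycloaddition of a nitrile imine to an alkyne.

The nitrile imine is a chain of three heavy atoms, C8, N2 and N3. C8 is joined to N2 by a triple bond, and N2 is joined to N3 by a single bond. As drawn, N2 bears a formal positive charge and N3 a formal negative charge, while C8 bears none. N2 has no hydrogen and no substituent; its two neighbours are C8 and N3.

The alkyne is a pyridine ring with an ethynyl group on one ring carbon. That ring carbon stands directly next to the ring nitrogen, so the ring nitrogen lies two bonds away from C9. C9 is the internal alkyne carbon and C1 the terminal one, and a triple bond joins them. The pyridine ring carries no further group.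

Two bonds form. C8-C1 joins the carbon end of the nitrile imine to the terminal alkyne carbon, and N3-C9 joins its nitrogen end to the alkyne carbon that carries the pyridine ring. No bond breaks as drawn: C8-N2, N2-N3 and C1-C9 all persist in the product.

What is new in the product is a pyrazole ring of five atoms, with no formal charges. N3, C8 and C1 each retain their hydrogen, and a single bond links C9 to the pyridine ring.

Counted from the separated molecules: electronic energies, gas phase, geometries from B3LYP-D3(BJ)/def2-SVP throughout. At B3LYP-D3(BJ)/def2-SVP this step's barrier is 3.4 kcal/mol, at ωB97M-V/def2-TZVP 7.1 kcal/mol: a move by +3.7 kcal/mol. The class's own record, 103 steps computed alike: a median move of +3.5 kcal/mol, eight of ten from +2.6 kcal/mol to +4.8 kcal/mol: this step lies inside that span. What to allow for on a next step of this class computed alike: 1.3 kcal/mol around the barrier at B3LYP-D3(BJ)/def2-SVP with the class's median added, as in eight of ten or more of these steps. For this step the sum is 6.9 kcal/mol and the barrier at ωB97M-V/def2-TZVP 7.1 kcal/mol: 0.2 kcal/mol apart, within the allowance.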